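Start with what sits around the reacting atoms in `CO/[C:8]([CH:1]=[CH2:5])=[CH:7]/[CH:9]=[CH:6]\[CH3:11]>>CO[C:8](=[CH:1]/[CH3:5])/[CH:7]=[CH:9]\[CH:6]=[CH2:11]`. C11 is a methyl group at one end of the chain, bonded to C6, and it carries the hydrogen H11. C5 is the methylene end of a vinyl group at the other end, bonded to C1. C1 is attached to C8, and C8 bears the methoxy group. C7 and C9 link C8 to C6.

Reading across the arrow, the H11-C11 bond breaks and the H11-C5 bond forms. C11-C6, C9-C7 and C8-C1 each rise to a double bond. C6-C9, C7-C8 and C1-C5 each drop to a single bond.

As drawn, from left to right, this step is a [1,7]-sigmatropic hydrogen shift.

The forecaster pictured H11 travelling along a helical path. It reasoned that the cis double bonds would let the two chain ends approach each other. The forecaster expected this arrangement to be relaxed. It also expected the methoxy group on C8 to raise the occupied orbitals of the triene and take a little off the barrier.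

For the end of the step, the forecaster judged the substitution patterns of the two trienes to be nearly matched. It expected a small edge for the product, which would have the methoxy-bearing double bond at the end of the conjugated array and a methyl group on C1. The step should therefore run slightly downhill.

Now for the calculation. What follows is electronic energy at ωB97M-V/def2-TZVP on geometries from B3LYP-D3(BJ)/def2-SVP in the gas phase wherever nothing else is named, with each barrier counted from the reactant at its lowest located minimum. The climb comes out as a barrier in electronic energy above the reactant at its lowest located minimum at ωB97M-V/def2-TZVP//B3LYP-D3(BJ)/def2-SVP in the gas phase that comes to 31.4 kcal/mol. The blind forecast of 22.0 kcal/mol for the barrier in electronic energy above the reactant at its lowest located minimum at ωB97M-V/def2-TZVP//B3LYP-D3(BJ)/def2-SVP in the gas phase lies 9.4 kcal/mol under the calculated value.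

Vibrations are next, starting with zero-point energy. Here the calculation has a barrier in electronic energy with zero-point energy above the reactant at its lowest located minimum at ωB97M-V/def2-TZVP//B3LYP-D3(BJ)/def2-SVP in the gas phase that comes to 29.0 kcal/mol. The next figure is a barrier in enthalpy above the reactant at its lowest located minimum at ωB97M-V/def2-TZVP//B3LYP-D3(BJ)/def2-SVP in the gas phase that comes to 27.9 kcal/mol. Then comes free energy, with every vibration treated as harmonic. That step brings a barrier in free energy (harmonic, 1 atm) above the reactant at its lowest located minimum at ωB97M-V/def2-TZVP//B3LYP-D3(BJ)/def2-SVP in the gas phase that comes to 30.7 kcal/mol. Going from electronic energy to free energy (harmonic, 1 atm) at B3LYP-D3(BJ)/def2-SVP in the gas phase moves the barrier, counted from the reactant at its lowest located minimum, by 0.7 kcal/mol, which counts as about the same.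

The treatment of low modes after Grimme gives each vibration an entropy between that of a harmonic oscillator and that of a free rotor, the softer the vibration the closer to the rotor, while zero-point energy and enthalpy stay harmonic. With that treatment the climb stands at a barrier in free energy (low modes after Grimme, 1 atm) above the reactant at its lowest located minimum at ωB97M-V/def2-TZVP//B3LYP-D3(BJ)/def2-SVP in the gas phase that comes to 30.4 kcal/mol.

The last switch is the standard state. One entry is a barrier in free energy (harmonic, 1 M) above the reactant at its lowest located minimum at ωB97M-V/def2-TZVP//B3LYP-D3(BJ)/def2-SVP in the gas phase that comes to 30.7 kcal/mol. Beside it stands a barrier in free energy (low modes after Grimme, 1 M) above the reactant at its lowest located minimum at ωB97M-V/def2-TZVP//B3LYP-D3(BJ)/def2-SVP in the gas phase that comes to 30.4 kcal/mol.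

The starting point of the count can change too. The path itself shows a barrier in electronic energy above the minimum at the reactant end of the path at ωB97M-V/def2-TZVP//B3LYP-D3(BJ)/def2-SVP in the gas phase that comes to 23.7 kcal/mol.

Now to where the step leads. The path finishes with a reaction energy in electronic energy between the minima at the two ends of the path at ωB97M-V/def2-TZVP//B3LYP-D3(BJ)/def2-SVP in the gas phase that comes to -1.4 kcal/mol. The geometry method gives the same two minima a reaction energy in electronic energy between the minima at the two ends of the path at B3LYP-D3(BJ)/def2-SVP in the gas phase that comes to -1.8 kcal/mol. The two sides can also be compared as whole molecules. That comparison yields a reaction energy in electronic energy between the separate, relaxed molecules of the two sides at ωB97M-V/def2-TZVP//B3LYP-D3(BJ)/def2-SVP in the gas phase that comes to 2.5 kcal/mol. The blind forecast of -1.5 kcal/mol for the reaction energy in electronic energy between the separate, relaxed molecules of the two sides at ωB97M-V/def2-TZVP//B3LYP-D3(BJ)/def2-SVP in the gas phase lies 4.0 kcal/mol under the calculated value.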